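`C[CH:6]1[C:3](=O)[N:7]1[C:5](N)=O`

Four atoms, C6, C5, N7 and C3, make up the ring at the saddle point in which the bonds of this step change, and the reaction as drawn is `C[CH:6]1[C:3](=O)[N:7]1[C:5](N)=O>>C[CH:6]([C:5](N)=O)[N:7]=[C:3]=O`.

What changes in this step is this: a carbon-carbon bond forms, a carbon-carbon bond breaks, a carbon-nitrogen bond breaks and a carbon-nitrogen single bond becomes a double bond; the class of this step holds steps that start from one molecule, taken from two public data sets and computed anew, that share one pattern of such changes with it. The sorting looks at the changing bonds and at which of them share an atom, at nothing beyond in the molecule; the members hold up to 10 non-hydrogen atoms.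

The reactant, `C[CH:6]1[C:3](=O)[N:7]1[C:5](N)=O`, is a three-membered lactam, with C6, C3 and N7 as the atoms of its ring. C6 is the ring carbon that carries a methyl group and one hydrogen. C3 is the ring's carbonyl carbon, double-bonded to its oxygen. N7 is the ring nitrogen and has no hydrogen: its third bond goes out of the ring to C5, a second carbonyl carbon, which also bears an amino group. N7 therefore stands between two carbonyl carbons, and the side chain on it is a urea unit.

Inside the ring, C6-C3 breaks and N7-C3 rises to a double bond. On the side chain, N7-C5 breaks, and C6-C5 is the new bond. The product, `C[CH:6]([N:7]=[C:3]=O)[C:5](N)=O`, is an open chain: C6 now bears C5 as the carbon of a primary amide, and N7 and C3 belong to an isocyanate group, with C3 double-bonded to both N7 and its oxygen.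

The two barriers are taken from the minimum at the reactant end of the path; one level serves throughout, B3LYP-D3(BJ)/def2-SVP in the gas phase, for geometries and harmonic frequencies too; in this class one molecule passes through the saddle point. To the electronic barrier is added the change in zero-point energy, the energy that a molecule's vibrations keep even at absolute zero. This step's barrier is 63.0 kcal/mol in electronic energy and 60.9 kcal/mol with zero-point energy: a correction of -2.1 kcal/mol. 151 steps counted for the class: a median correction of -3.2 kcal/mol, four in five between -4.2 kcal/mol and -2.4 kcal/mol; this step's correction lies over that range. To estimate a further step of this class, take 3.2 kcal/mol off its electronic barrier and expect to be within 1.0 kcal/mol, as for at least four in five counted steps. Tried on this step: 63.0 kcal/mol with 3.2 kcal/mol taken off comes to 59.8 kcal/mol; the calculation gives 60.9 kcal/mol: 1.1 kcal/mol off, outside the margin.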